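Let us put both partners on the board and read them as drawn. The first is `C[S-:9]`: a sulfur, S9, that carries the negative formal charge and a single methyl group. The second is `C[CH:6](C)[Cl:4]`: a carbon, C6, that holds two methyl groups, one hydrogen and the chlorine Cl4. On the product side we have `C[S:9][CH:6](C)C`, where S9 now sits between its own methyl group and C6, and `[Cl-:4]`, which has taken the negative charge away with it. The whole event, written out, is `C[S-:9].C[CH:6](C)[Cl:4]>>C[S:9][CH:6](C)C.[Cl-:4]`.

Two bonds change, and we can name them straight from the drawing. S9-C6 forms. C6-Cl4 breaks. Everything else on C6, the two methyl groups and the hydrogen, is attached on both sides of the arrow.

What do we want to know? Where on the path does the transition state lie? How high is the barrier? And where do the two bond changes stand as we walk from the reactant end to the product end?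

We need two conventions on the board. For the bookkeeping of bonding, bond orders are Wiberg bond orders in the IAO basis and charges are IAO charges. For the energies, unless something else is named, an energy here is an electronic energy at B3LYP-D3(BJ)/ma-def2-SVP (with p functions on hydrogen) in a conductor-like polarizable continuum model of acetonitrile, and a barrier is counted from the complex of the two partners; the geometries were optimised in that medium too.

Now we walk. We start at the reactant end and look at the three atoms S9, C6 and Cl4 in turn, asking what distance separates sulfur from carbon and what order the bond to chlorine has. In the calculation, 2% into the stretch of the path in which the bonds change, the electronic energy at B3LYP-D3(BJ)/ma-def2-SVP (with p functions on hydrogen) in a conductor-like polarizable continuum model of acetonitrile stands at 5.7 kcal/mol above the complex of the two partners; S9-C6 is 3.21 Å long (bond order 0.04), C6-Cl4 is 2.01 Å long (0.81).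

Next we ask about the shape of the path and the place of its top. According to the computed profile, the path runs in one stage, and the transition state lies at 34% of the stretch of the path in which the bonds change. On the character of that saddle point, judged by how far the bond changes have come, the transition state is early.

Then we ask each bond separately where its own change reaches the midpoint. For the bond to sulfur, S9-C6 is half changed at 51% of the stretch of the path in which the bonds change. For the bond to chlorine, C6-Cl4 is half changed at 32% of that stretch.

Let us move on past the top and look at the same three atoms again, with the same two distances and the same two bond orders in view. There, 49% into the stretch of the path in which the bonds change, the electronic energy at B3LYP-D3(BJ)/ma-def2-SVP (with p functions on hydrogen) in a conductor-like polarizable continuum model of acetonitrile stands at 10.5 kcal/mol above the complex of the two partners; S9-C6 is 2.71 Å long (bond order 0.47), C6-Cl4 is 2.56 Å long (0.23).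

That leaves the height of the top itself, which we have held back until the geometry was on the board. The path's own profile has a barrier of 12.6 kcal/mol in electronic energy above the complex of the two partners at B3LYP-D3(BJ)/ma-def2-SVP (with p functions on hydrogen) in a conductor-like polarizable continuum model of acetonitrile. On the same geometries, the second treatment of the energy yields a barrier of 19.1 kcal/mol in electronic energy above the complex of the two partners at ωB97M-V/def2-TZVP//B3LYP-D3(BJ)/ma-def2-SVP (with p functions on hydrogen) in a conductor-like polarizable continuum model of acetonitrile.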